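`C[C:4]#[N+:5][CH-:8]/[C:6](C)=[C:2](/c1ccccc1F)[CH3:7]`

Take nothing on trust and begin with the bonds: H7-C4 has to form and H7-C7 has to break, in `C[C:4]#[N+:5][CH-:8]/[C:6](C)=[C:2](/c1ccccc1F)[CH3:7]>>C/[CH:4]=[N:5]/[CH:8]=[C:6](/C)[C:2](c1ccccc1F)=[CH2:7]`. The step drawn here, read from left to right, is a [1,6] shift of hydrogen from a methyl group, cis to the dipole on the far carbon of the vinyl group, to the nitrile carbon of a C-vinyl nitrile ylide, giving a 2-azatriene.

Read the left side atom by atom. C4 carries a methyl group and a triple bond to N5. N5 bears the formal positive charge and is joined to C8, which bears the formal negative charge and one hydrogen. C8 is joined to C6, and C6 carries a second methyl group and a double bond to C2. C2 carries the fluorophenyl ring and C7, a methyl carbon with three hydrogens, among them H7.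

Now the right side. C7 has kept two hydrogens and C4 has gained H7. The formal charges are gone. C7-C2 rises to a double bond, C6-C8 rises to a double bond and C2-C6 drops to a single bond, while the link from C4 to N5 is drawn double. The chain from C7 to C4 runs through C2, C6, C8 and N5, and it holds three double bonds on the right side. The fluorophenyl ring and the methyl groups on C4 and C6 stand on the same atoms on both sides.

Energies and bond orders are for the calculation to supply. The level is B3LYP-D3(BJ)/def2-SVP in the gas phase, the energies are given in electronic energy and a barrier is counted from the minimum at the reactant end of the path, unless something else is named. The bond orders are of Wiberg's kind, in the IAO basis.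

Take H7 itself, caught between C7 and C4: how far has it gone from C7, and what has the trip cost by then? At 50% of the stretch of the path in which the bonds change, the electronic energy at B3LYP-D3(BJ)/def2-SVP in the gas phase is 8.7 kcal/mol above the minimum at the reactant end of the path, with H7-C4 at 1.55 Å (bond order 0.26), H7-C7 at 1.21 Å (0.67).

Is the midpoint of the stretch the summit, or where does the transition state lie? 56% of the stretch of the path in which the bonds change lies before the transition state.

How high is that summit, and can one level of theory be trusted alone? The calculation finds a barrier that comes to 9.2 kcal/mol in electronic energy above the minimum at the reactant end of the path at B3LYP-D3(BJ)/def2-SVP in the gas phase. Beside it stands a barrier that comes to 12.8 kcal/mol in electronic energy above the minimum at the reactant end of the path at ωB97M-V/def2-TZVP//B3LYP-D3(BJ)/def2-SVP in the gas phase.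

Early, late or in between, and by which measure? Early or late is judged here by the bond orders: on average the two forming and breaking bonds have come 41% of their way at the transition state (early under 40%, late over 60%), which makes it central; the place on the way, in per cent of the stretch, is a second measure. Along the path the bonds change in one stage.

What then remains of H7-C7, and what has H7-C4 become? At 94% of the stretch of the path in which the bonds change, the electronic energy at B3LYP-D3(BJ)/def2-SVP in the gas phase is 5.4 kcal/mol below the minimum at the reactant end of the path, with H7-C4 at 1.11 Å (bond order 0.86), H7-C7 at 1.97 Å (0.05). Note that the point at 94% of that stretch is not the path's end: its energy stands 12.1 kcal/mol above the minimum at the product end of the path. For the whole step, the calculation gives a reaction energy of -17.5 kcal/mol in electronic energy between the minima at the two ends of the path at B3LYP-D3(BJ)/def2-SVP in the gas phase.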